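`c1coc([C:8](=[O:2])[SiH3:9])n1`

Si9-O2 to make, Si9-C8 to break: those are the two bonds to hold in view as you read this step, `c1coc([C:8](=[O:2])[SiH3:9])n1>>c1coc([C:8][O:2][SiH3:9])n1`. The step drawn here, read from left to right, is a 1,2-shift of silicon from carbon to oxygen in an acylsilane.

What do you have on the left? A carbonyl group, with C8 double-bonded to O2. C8 has two further neighbours: Si9 and a carbon of a five-membered ring. That ring is an oxazole. Walk round it and you meet two ring carbons that each carry a hydrogen, then the ring oxygen, then the carbon joined to C8, then the ring nitrogen, which closes back onto the carbon you started from. The ring carbon bearing C8 stands between the ring oxygen and the ring nitrogen. And what does Si9 carry? Three hydrogens and C8, four single bonds in all. No atom of the reactant carries a formal charge.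

Now follow the silicon. Si9-C8 breaks, Si9-O2 forms, and C8-O2 drops to a single bond. Does the ring take part? Its atoms and bonds are drawn the same on both sides. What is new in the product? O2 now links C8 and Si9, and Si9 bears its three hydrogens and O2. C8 has two bonds, one to O2 and one to the ring carbon, and no hydrogen: as drawn, it is a carbene carbon.

Geometries from B3LYP-D3(BJ)/def2-SVP; on them electronic energies in the gas phase, barriers from the reactant at its lowest located minimum. 33.7 kcal/mol at M06-2X/def2-TZVP, 33.5 kcal/mol at ωB97M-V/def2-TZVP: this step's barrier moves by -0.2 kcal/mol between the two. Over 77 steps of the class, computed alike, that change has a median of -0.2 kcal/mol; its middle eight tenths run from -0.4 kcal/mol to 0.0 kcal/mol: this step lies inside that span. The class's median move, -0.2 kcal/mol, is small: what counts on a next step of this class computed alike is the allowance: the barrier at M06-2X/def2-TZVP with the median added came within 0.2 kcal/mol of the barrier at ωB97M-V/def2-TZVP in eight of ten or more of these steps. For this step too the sum came within the allowance: 33.5 kcal/mol, 0.0 kcal/mol from its barrier at ωB97M-V/def2-TZVP; taken as it is, the barrier at M06-2X/def2-TZVP misses that at ωB97M-V/def2-TZVP by 0.2 kcal/mol; this step is one of the 77 steps counted.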